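`C[C:7]1=[CH:8][CH:9]=[CH:3]C1.FC(F)C[CH:6]=[O:2]`

Question: what does putting a methoxy group in place of the methyl group on C7 do to the barrier of this addition, and what differs between the two transition states?

In both reactions the aldehyde `O=CCC(F)F` meets a five-membered carbon ring with two double bonds, and the same atoms react. The methyl member is drawn as `C[C:7]1=[CH:8][CH:9]=[CH:3]C1.FC(F)C[CH:6]=[O:2]>>C[C@:7]12C[C@H:3]([CH:9]=[CH:8]1)[C@H:6](CC(F)F)[O:2]2`, and the methoxy member has `CO[C:7]1=[CH:8][CH:9]=[CH:3]C1` as its ring partner. Two bonds form in the same step: C3-C6 forms between ring carbon C3 and aldehyde carbon C6, and C7-O2 forms between ring carbon C7 and the aldehyde oxygen. C6-O2, C3-C9 and C8-C7 each drop to a single bond, and C9-C8 rises to a double bond. In both members the reacting atoms at the transition state form a ring of six atoms, endo.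

The one difference is the group on C7, and C7 is itself an atom that gains a bond. How high is each barrier? Which of the new bonds responds to the change, and what happens to the charges on the atoms that react?

Here the level is ωB97M-V/def2-TZVP//B3LYP-D3(BJ)/def2-SVP in the gas phase, energies are told in electronic energy and a barrier is measured from the separated molecules, save where something else is named. In the calculation, from the methyl member to the methoxy member the barrier in electronic energy above the separated molecules at ωB97M-V/def2-TZVP//B3LYP-D3(BJ)/def2-SVP in the gas phase goes down by 3.2 kcal/mol, from 14.5 kcal/mol to 11.3 kcal/mol.

By bond order is meant the Wiberg bond order in the IAO basis, by charge the IAO charge, at B3LYP-D3(BJ)/def2-SVP. The group stands on C7. The bond to ask about next is C7-O2, and the question is how far it has come in each member. At the saddle points, the share of its change in bond order that C7-O2 has made at the transition state of the methyl member, 31%, is larger than that at the transition state of the methoxy member, 24%. Which of the two new bonds has come further within each member? At the transition state of the methyl member, C7-O2 is less advanced than C3-C6, and at the transition state of the methoxy member, C7-O2 is less advanced than C3-C6.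

Now the other new bond, C3-C6, and the atoms at its ends: the two members are about the same in the share of its change in bond order that C3-C6 has made, the charge on C3 and the charge on C6, all at the transition state. The two ends of C7-O2 remain. The charge on C7 at the transition state of the methyl member, 0.16 e, is more negative than that at the transition state of the methoxy member, 0.33 e, and the charge on O2 at the transition state of the methoxy member, -0.54 e, is more negative than that at the transition state of the methyl member, -0.50 e.

Where does the step end? In the computed energies, the reaction energy in electronic energy between the separate, relaxed molecules of the two sides at ωB97M-V/def2-TZVP//B3LYP-D3(BJ)/def2-SVP in the gas phase for the methyl member, -16.8 kcal/mol, and that for the methoxy member, -17.1 kcal/mol, are about the same. A last look at the barriers comes from the energies of the optimised structures themselves: the barrier in electronic energy above the separated molecules at B3LYP-D3(BJ)/def2-SVP in the gas phase for the methoxy member, 8.4 kcal/mol, is lower than that for the methyl member, 11.5 kcal/mol.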